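Everyone, look at the step on the board: `C[B:9](C)[CH2:8][C:1](c1c(F)c(F)c(F)c(F)c1F)=[O:3]>>C[B:9](C)[O:3][C:1](c1c(F)c(F)c(F)c(F)c1F)=[CH2:8]`.

B9-O3 has to form and B9-C8 has to break. On the left, B9 sits on C8, and C8 is joined to the carbonyl carbon C1. On the right, B9 sits on O3. C8-C1 rises to a double bond and C1-O3 drops to a single bond. What happens to the rest? The two methyl groups stay on boron, and the pentafluorophenyl ring stays on C1. As drawn, from left to right, this step is a 1,3-shift of boron from carbon to oxygen in an alpha-boryl ketone.

The saddle point and the minima on both sides were optimised at B3LYP-D3(BJ)/def2-SVP, and every other level you meet today is a single point on those geometries. Two questions are open. How high is the barrier for boron to pass from C8 to O3? And how far does that number differ from level to level?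

For all that comes, barriers are counted from the reactant at its lowest located minimum; unless something else is named they are given in electronic energy, in the gas phase, at B3LYP-D3(BJ)/def2-SVP. The level of the geometries themselves gives you a barrier in electronic energy above the reactant at its lowest located minimum at B3LYP-D3(BJ)/def2-SVP in the gas phase that comes to 12.2 kcal/mol. Now change the basis set alone, and the calculation brings a barrier in electronic energy above the reactant at its lowest located minimum at B3LYP-D3(BJ)/def2-TZVP//B3LYP-D3(BJ)/def2-SVP in the gas phase that comes to 13.6 kcal/mol. Keep that basis set and change the functional, and you have a barrier in electronic energy above the reactant at its lowest located minimum at PBE0-D3(BJ)/def2-TZVP//B3LYP-D3(BJ)/def2-SVP in the gas phase that comes to 10.1 kcal/mol. Next take a new basis set with a new functional: here stands a barrier in electronic energy above the reactant at its lowest located minimum at M06-2X/6-311+G(d,p)//B3LYP-D3(BJ)/def2-SVP in the gas phase that comes to 13.3 kcal/mol. One more functional on that basis set yields a barrier in electronic energy above the reactant at its lowest located minimum at ωB97X-D/6-311+G(d,p)//B3LYP-D3(BJ)/def2-SVP in the gas phase that comes to 15.2 kcal/mol.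

And the two ends of the path? How does the product, with boron on O3, stand against the reactant? The level of the geometries ends with a -18.1 kcal/mol reaction energy in electronic energy between the separate, relaxed molecules of the two sides at B3LYP-D3(BJ)/def2-SVP in the gas phase. The change of basis set brings a -17.6 kcal/mol reaction energy in electronic energy between the separate, relaxed molecules of the two sides at B3LYP-D3(BJ)/def2-TZVP//B3LYP-D3(BJ)/def2-SVP in the gas phase, and the change of functional on that basis set brings a -15.9 kcal/mol reaction energy in electronic energy between the separate, relaxed molecules of the two sides at PBE0-D3(BJ)/def2-TZVP//B3LYP-D3(BJ)/def2-SVP in the gas phase. On the last basis set you find a -17.7 kcal/mol reaction energy in electronic energy between the separate, relaxed molecules of the two sides at M06-2X/6-311+G(d,p)//B3LYP-D3(BJ)/def2-SVP in the gas phase, and then a -13.9 kcal/mol reaction energy in electronic energy between the separate, relaxed molecules of the two sides at ωB97X-D/6-311+G(d,p)//B3LYP-D3(BJ)/def2-SVP in the gas phase.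

Now return to the barrier. How far does each single point stand from the value at the level of the geometries? Start with the basis set: going from B3LYP-D3(BJ)/def2-SVP to B3LYP-D3(BJ)/def2-TZVP//B3LYP-D3(BJ)/def2-SVP, in electronic energy in the gas phase, raises the barrier, counted from the reactant at its lowest located minimum, by 1.3 kcal/mol. Then take the second functional on that basis set: going from B3LYP-D3(BJ)/def2-SVP to PBE0-D3(BJ)/def2-TZVP//B3LYP-D3(BJ)/def2-SVP, in electronic energy in the gas phase, lowers the barrier, counted from the reactant at its lowest located minimum, by 2.2 kcal/mol. Finally, going from B3LYP-D3(BJ)/def2-SVP to ωB97X-D/6-311+G(d,p)//B3LYP-D3(BJ)/def2-SVP, in electronic energy in the gas phase, raises the barrier, counted from the reactant at its lowest located minimum, by 3.0 kcal/mol.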